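Start with the region where the bonds change. At the saddle point two of the reacting atoms form a ring of three atoms with the bridging oxygen. I want to place that in the molecule, so I read the reactant, `CN(C)[C:6]12O[N:7]1[CH:9]=[CH:1]2`.

C6 carries the dimethylamino group. It is also bonded to the oxygen, to N7 and to C1. The oxygen is bonded to N7 as well, so C6, the oxygen and N7 close a small ring. The other ring runs C6, N7, C9, C1. The two rings share one edge, the bond between C6 and N7.

Now the product, `CN(C)[c:6]1o[n:7][cH:9][cH:1]1`. One ring only, of five atoms: C6, the oxygen, N7, C9, C1. What has to happen to get there? C6-N7 breaks. That is the only bond as drawn that goes, and none is made. Cut the shared edge and the two rings merge into one. The dimethylamino group stays on C6 throughout. The oxygen keeps both of its neighbours.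

The double bond moves too. In the reactant it is drawn between C9 and C1. In the product the ring is drawn with delocalised bonds.

So it is one step with one bond cut. How high is the barrier for that cut? And how much does the number move when the level changes while the structures stay put?

I need a convention before any energy: barriers are counted from the minimum at the reactant end of the path; unless something else is named they are given in electronic energy, in the gas phase, at B3LYP-D3(BJ)/def2-SVP.

On that footing the calculation gives a barrier of 5.8 kcal/mol in electronic energy above the minimum at the reactant end of the path at B3LYP-D3(BJ)/def2-SVP in the gas phase. For the energy between the two ends it gives a reaction energy of -75.6 kcal/mol in electronic energy between the minima at the two ends of the path at B3LYP-D3(BJ)/def2-SVP in the gas phase.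

Now I go through the other levels, as single points on the same set of optimised structures. I take the closest relative by name to begin with. The calculation gives a barrier of 5.7 kcal/mol in electronic energy above the minimum at the reactant end of the path at B3LYP/def2-SVP//B3LYP-D3(BJ)/def2-SVP in the gas phase. Against the starting value, in electronic energy in the gas phase, the change from B3LYP-D3(BJ)/def2-SVP to B3LYP/def2-SVP//B3LYP-D3(BJ)/def2-SVP moves the barrier, counted from the minimum at the reactant end of the path, by 0.1 kcal/mol, which counts as about the same.

Next, another level. Here the calculation gives a barrier of 7.6 kcal/mol in electronic energy above the minimum at the reactant end of the path at M06-2X/def2-TZVP//B3LYP-D3(BJ)/def2-SVP in the gas phase. It comes with a reaction energy of -70.8 kcal/mol in electronic energy between the minima at the two ends of the path at M06-2X/def2-TZVP//B3LYP-D3(BJ)/def2-SVP in the gas phase. As for the move, in electronic energy in the gas phase, the change from B3LYP-D3(BJ)/def2-SVP to M06-2X/def2-TZVP//B3LYP-D3(BJ)/def2-SVP raises the barrier, counted from the minimum at the reactant end of the path, by 1.9 kcal/mol.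

One level is left. The calculation gives a barrier of 7.3 kcal/mol in electronic energy above the minimum at the reactant end of the path at ωB97M-V/def2-TZVP//B3LYP-D3(BJ)/def2-SVP in the gas phase. Beside it stands a reaction energy of -69.8 kcal/mol in electronic energy between the minima at the two ends of the path at ωB97M-V/def2-TZVP//B3LYP-D3(BJ)/def2-SVP in the gas phase. What is the move this time? By the calculation, in electronic energy in the gas phase, the change from B3LYP-D3(BJ)/def2-SVP to ωB97M-V/def2-TZVP//B3LYP-D3(BJ)/def2-SVP raises the barrier, counted from the minimum at the reactant end of the path, by 1.5 kcal/mol.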